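What sits on the reacting atoms in `CCC[C:8]([CH:4]=[CH2:1])=[CH2:2].O=C[CH:3]=[CH2:9]>>CCC[C:8]1=[CH:4][CH2:1][C@H:3](C=O)[CH2:9][CH2:2]1`? C8 carries a propyl chain and stands next to the reacting carbon C2, while the reacting carbon C3 carries a formyl group. C1, C2 and C9 are bare methylene ends. The step drawn here, read from left to right, is a Diels-Alder reaction. What has to change in the drawing? C1-C3 forms, C2-C9 forms, and a six-membered ring closes. C4-C8 rises to a double bond, while C1-C4 drops to a single bond, C8-C2 drops to a single bond and C3-C9 drops to a single bond. The transition state in question is exo, with the formyl group s-cis to the reacting C3-C9 double bond.

What could be said from these structures alone, with no calculation at hand? The forecaster reasoned that the formyl group on C3 should lower the barrier, and that the propyl chain on C8 should help the same way. The forecaster reasoned that two carbon-carbon pi bonds would give way to two sigma bonds, and that the reaction energy should be negative.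

How high is the climb, then? A figure means nothing until its terms are fixed. Here, unless something else is named, an energy here is an electronic energy at ωB97M-V/def2-TZVP on geometries from B3LYP-D3(BJ)/def2-SVP in the gas phase and a barrier is counted from the separated molecules. On those terms the calculation arrives at a barrier of 16.9 kcal/mol at ωB97M-V/def2-TZVP//B3LYP-D3(BJ)/def2-SVP in the gas phase, in electronic energy, above the separated molecules. As for the height of the climb, the blind forecast of 18.5 kcal/mol for the barrier in electronic energy above the separated molecules at ωB97M-V/def2-TZVP//B3LYP-D3(BJ)/def2-SVP in the gas phase lies 1.6 kcal/mol over the calculated value and counts as a hit.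

Is that the only honest way to count? The two partners can also meet in a complex at the reactant end of the path, and that minimum is a starting point of its own. Counted from there, the computed climb is a barrier of 16.0 kcal/mol at ωB97M-V/def2-TZVP//B3LYP-D3(BJ)/def2-SVP in the gas phase, in electronic energy, above the complex of the two partners. And with the method used for the geometries, how far apart do the two starting points lie? The barrier in electronic energy at B3LYP-D3(BJ)/def2-SVP in the gas phase counted from the complex of the two partners and that counted from the separated molecules lie 0.8 kcal/mol apart, which counts as about the same. One caution: in a basis of this size each partner borrows the other's basis functions once the two are close, which lowers the complex and the transition state by a few kcal/mol against the separated molecules (basis-set superposition).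

The next thing to test is the method itself. What happens when the structures stay fixed and only the energy evaluation changes? One set of structures, the saddle point and the minima on both sides as optimised at B3LYP-D3(BJ)/def2-SVP, gives a barrier in electronic energy above the separated molecules in the gas phase of 9.6 kcal/mol at B3LYP-D3(BJ)/def2-SVP, 16.8 kcal/mol at B3LYP/6-31G(d), 13.1 kcal/mol at B3LYP-D3(BJ)/def2-TZVP, 16.9 kcal/mol at ωB97X-D/def2-TZVP and 16.9 kcal/mol at ωB97M-V/def2-TZVP. How far does each step away from the method of the geometries reach? With B3LYP-D3(BJ)/def2-SVP as the reference, B3LYP-D3(BJ)/def2-TZVP//B3LYP-D3(BJ)/def2-SVP gives a barrier, counted from the separated molecules, that is 3.5 kcal/mol higher, in electronic energy in the gas phase. Next, with B3LYP-D3(BJ)/def2-SVP as the reference, B3LYP/6-31G(d)//B3LYP-D3(BJ)/def2-SVP gives a barrier, counted from the separated molecules, that is 7.2 kcal/mol higher, in electronic energy in the gas phase. Likewise, with B3LYP-D3(BJ)/def2-SVP as the reference, ωB97X-D/def2-TZVP//B3LYP-D3(BJ)/def2-SVP gives a barrier, counted from the separated molecules, that is 7.3 kcal/mol higher, in electronic energy in the gas phase.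

One doubt remains: does a surrounding medium matter for this climb? For acetonitrile, at B3LYP-D3(BJ)/def2-SVP, in electronic energy, a conductor-like polarizable continuum model of acetonitrile in place of the gas phase moves the barrier, counted from the separated molecules, by 0.4 kcal/mol: the two values count as about the same. Again for acetonitrile, at B3LYP-D3(BJ)/def2-SVP, in electronic energy, the SMD (solvation model based on density) continuum model of acetonitrile in place of the gas phase moves the barrier, counted from the separated molecules, by 0.1 kcal/mol: the two values count as about the same. For toluene, at B3LYP-D3(BJ)/def2-SVP, in electronic energy, a conductor-like polarizable continuum model of toluene in place of the gas phase moves the barrier, counted from the separated molecules, by 0.2 kcal/mol: the two values count as about the same. A second toluene model completes the check: at B3LYP-D3(BJ)/def2-SVP, in electronic energy, the SMD (solvation model based on density) continuum model of toluene in place of the gas phase moves the barrier, counted from the separated molecules, by 0.1 kcal/mol: the two values count as about the same.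

Where does the step lead? The path ends with a -40.6 kcal/mol reaction energy at B3LYP-D3(BJ)/def2-SVP in the gas phase, in electronic energy, between the minima at the two ends of the path. The better basis brings a -42.9 kcal/mol reaction energy at ωB97M-V/def2-TZVP//B3LYP-D3(BJ)/def2-SVP in the gas phase, in electronic energy, between the minima at the two ends of the path. The separated molecules give a -46.0 kcal/mol reaction energy at ωB97M-V/def2-TZVP//B3LYP-D3(BJ)/def2-SVP in the gas phase, in electronic energy, between the separate, relaxed molecules of the two sides. The blind forecast of -41.0 kcal/mol for the reaction energy in electronic energy between the separate, relaxed molecules of the two sides at ωB97M-V/def2-TZVP//B3LYP-D3(BJ)/def2-SVP in the gas phase lies 5.0 kcal/mol over the calculated value.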